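I start with what is drawn. The reactant is `CN(C)[C:5](=[CH2:8])[O:4][CH2:2]/[CH:1]=[CH:3]/[N+](=O)[O-]`. C5 carries a dimethylamino group, the methylene end C8 and the oxygen O4. O4 is tied to the methylene C2. C2 sits next to C1, and C1 is doubly bonded to C3. C3 bears the nitro group. The product is `CN(C)[C:5]([CH2:8][C@@H:3]([N+](=O)[O-])[CH:1]=[CH2:2])=[O:4]`. I walk the chain C8, C5, O4, C2, C1, C3. That is six atoms. C8-C3 forms. O4-C2 breaks. C5-O4 rises to a double bond. C2-C1 rises to a double bond. C8-C5 drops to a single bond. C1-C3 drops to a single bond. In the calculation the reacting atoms form a ring of six atoms at the transition state, a chair.

What would one say from the structures alone? The forecaster reasoned that the dimethylamino group would push electron density toward C8. It mistakenly thought the nitro group would make C3 the electrophilic terminus; in a nitroalkene the electrophilic carbon is the far one, here C1. On that mistaken premise the two ends should complement each other, and the forecaster expected a climb somewhat below that of a plain allyl vinyl ether. It expected part of that gain to be paid back, since the conjugation of nitro group and alkene would be given up at C3. For the reaction energy the forecaster argued that the new carbonyl would be an amide and that the step should therefore run clearly downhill. It expected the lost conjugation to trim that release somewhat.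

Now I need energies, and a convention comes with them: the level is ωB97M-V/def2-TZVP//B3LYP-D3(BJ)/def2-SVP in the gas phase and the energies are given in electronic energy, unless something else is named; a barrier is counted from the reactant at its lowest located minimum. The saddle point stands as a 25.4 kcal/mol barrier in electronic energy above the reactant at its lowest located minimum at ωB97M-V/def2-TZVP//B3LYP-D3(BJ)/def2-SVP in the gas phase. On the height of the climb, the blind forecast of 20.0 kcal/mol for the barrier in electronic energy above the reactant at its lowest located minimum at ωB97M-V/def2-TZVP//B3LYP-D3(BJ)/def2-SVP in the gas phase came out 5.4 kcal/mol too low. The two sides of the step are separated by a -34.3 kcal/mol reaction energy in electronic energy between the separate, relaxed molecules of the two sides at ωB97M-V/def2-TZVP//B3LYP-D3(BJ)/def2-SVP in the gas phase. The blind forecast of -19.0 kcal/mol for the reaction energy in electronic energy between the separate, relaxed molecules of the two sides at ωB97M-V/def2-TZVP//B3LYP-D3(BJ)/def2-SVP in the gas phase came out 15.3 kcal/mol too high.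

Next I change the kind of energy, one rung at a time. Zero-point energy comes in: going from electronic energy to electronic energy with zero-point energy at B3LYP-D3(BJ)/def2-SVP in the gas phase moves the barrier, counted from the reactant at its lowest located minimum, by 0.8 kcal/mol, which counts as about the same. Then the thermal terms: going from electronic energy to enthalpy at B3LYP-D3(BJ)/def2-SVP in the gas phase lowers the barrier, counted from the reactant at its lowest located minimum, by 1.3 kcal/mol. The free energy of activation is the free energy of the saddle point minus that of the starting minimum, the quantity that enters a rate expression. With harmonic modes I find a 25.9 kcal/mol barrier in free energy (harmonic, 1 atm) above the reactant at its lowest located minimum at ωB97M-V/def2-TZVP//B3LYP-D3(BJ)/def2-SVP in the gas phase. Treating the low modes differently and moving the standard state leaves a 25.4 kcal/mol barrier in free energy (low modes after Grimme, 1 M) above the reactant at its lowest located minimum at ωB97M-V/def2-TZVP//B3LYP-D3(BJ)/def2-SVP in the gas phase.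

One question remains: from where do I count? The path has a starting minimum of its own, and from there the computed value is a 23.3 kcal/mol barrier in electronic energy above the minimum at the reactant end of the path at ωB97M-V/def2-TZVP//B3LYP-D3(BJ)/def2-SVP in the gas phase.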